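The moving part in each molecule below is a single bond with an aromatic ring at either end. The step, each time, is the passage of two linked aromatic rings through a common plane. Every atom beside that bond belongs to a ring, and the groups on those atoms are the first things to read from each drawing. The source of energies and coordinates is a neural network potential named OrbMol v2.

The opening molecule is `c1(c[c:5]([c:4](-[c:1]2[n:7]c(c(N(CCC)CCC)c([n:3]2C)=O)C)[c:6](c1)[CH3:2])OC)C`, case A. Its axis, C4-C1, joins a benzene ring at C4 to a pyrimidinone ring at C1, and C1 sits between N3 and N7. Next to the axis of case A, C6 bears a methyl group, C5 bears a methoxy group, N3 bears a methyl group and N7 is bare. A carbonyl group lies beside N3 in the pyrimidinone ring, a dipropylamino group sits on the carbon next to that carbonyl, and the benzene ring carries a further methyl group on the carbon opposite C4. Going through the plane brings C6 of case A past N7 and C5 past N3. The twist of one ring against the other of case A goes from about 70° before the turn to 18° in the transition structure and to about 70° after the turn. At the saddle point, where C6 of case A meets N7, H2···N7 is down to 2.39 Å.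

Next comes `O(C)[c:12]1[c:13]([n:14]cc(c1)C1CC1)-[n:9]1[c:11](c(Oc2c(cccc2F)F)c(OC(C)C)[n:10]1)[CH3:8]`, case B, in which N9-C13 links a pyrazole ring to a pyridine ring. Around N9-C13 of case B, C12 bears a methoxy group, N14 is bare, C11 bears a methyl group and N10 is bare. The pyridine ring carries a cyclopropyl group, while the pyrazole ring holds an isopropoxy group on the carbon beside N10 and a difluorophenoxy group on the carbon beside C11. At the saddle point C11 of case B faces N14 and N10 faces C12. The angle between the two ring planes of case B moves from about 50° through 1° at the transition state to about 50°. Where C11 of case B passes N14, the nearest approach is H8···N14 at 2.63 Å.

The last is `[cH:21]1[c:18]([c:15](ccc1Cl)OC)-[n:16]1[n:20]cc(-c2oc(nn2)-c2ccc(Cl)c(c2)Cl)[c:17]1[CH3:19]`, case C, whose N16-C18 bond links a pyrazole ring to a benzene ring. Of the four atoms beside the axis of case C, N20 is bare, C17 bears a methyl group, C21 bears a hydrogen and C15 bears a methoxy group. A chlorine atom sits on the carbon next to C21, and the pyrazole ring carries an oxadiazole ring that ends in a dichlorophenyl group. In the flat form of case C C17 lines up with C21, and N20 with C15. The twist about N16-C18 of case C reads 0° at the saddle, against about 60° before the turn and about 60° after the turn. Where C17 of case C passes C21, H19···H21 closes to 1.99 Å in the transition structure.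

How do the barriers of these molecules rank? Barriers count from the first minimum, in gas-phase electronic energy. The computation gives a climb of 3.7 kcal/mol to the saddle point for case B. Each barrier comes from one starting conformer only. The end of case B lies at 0.5 kcal/mol against the start, which counts as level. The same treatment yields a barrier of 13.1 kcal/mol for case C. The end of case C lies at 0.0 kcal/mol against the start, which counts as level. The remaining molecule presents a barrier of 28.4 kcal/mol for case A. The end of case A lies at 0.0 kcal/mol against the start, which counts as level.

All of these numbers come from a single calculation with a single kind of geometry. The potential aims to copy ωB97M-V with def2-TZVPD. The saddle points named here are the ones that carry the angles given above. A single transition state was computed in each molecule, and more may exist. The dipropylamino group sits on case A, the difluorophenoxy group on case B, and the dichlorophenyl group on case C. These molecules differ in more than the groups beside the axis. Set side by side, the values answer the question. The barriers rise in the order case B, case C, case A.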